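How high is the barrier of the step `COC(=O)[c:7]1o[cH:1][cH:5][cH:4]1.CCOC[CH:8]=[O:3]>>CCOC[C@H:8]1[C@H:1]2O[C@:7](C(=O)OC)([CH:4]=[CH:5]2)[O:3]1`, and in which kind of energy and from which zero is that height counted?

In the five-membered ring, C7 carries the ester group and stands next to the ring oxygen. C1 lies on the other side of that oxygen and bears a hydrogen. C8 is the aldehyde carbon, double-bonded to O3, and it carries the ethoxymethyl group. Two bonds form, C1-C8 and C7-O3. C8-O3 drops to a single bond, C1-C5 and C4-C7 each drop to a single bond, and C5-C4 rises to a double bond. The ring oxygen ends as a bridge between C1 and C7. At the transition state of this exo path, the reacting atoms form a ring of six atoms.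

The step drawn here, read from left to right, is a hetero-Diels-Alder reaction of a diene with a heterodienophile.

The forecaster reasoned that the ring would give up its special stabilisation on the way to the saddle point. It thought the carbonyl group would be a reluctant partner with its strong, polarised pi bond. The forecaster argued that the ester group should pull electron density from the diene. It concluded that the barrier should stand clearly above that of the same ring with an activated alkene. For the overall energy, the forecaster reasoned that two new sigma bonds would replace the carbonyl pi bond and the delocalisation of the ring. It expected the electronic energy to end mildly downhill.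

The setting, unless another is named: electronic energy, ωB97M-V/def2-TZVP//B3LYP-D3(BJ)/def2-SVP, the gas phase, with a barrier measured from the separated molecules.

The calculation arrives at a 25.4 kcal/mol barrier at ωB97M-V/def2-TZVP//B3LYP-D3(BJ)/def2-SVP in the gas phase, in electronic energy, above the separated molecules.

The blind forecast of 27.0 kcal/mol for the barrier in electronic energy above the separated molecules at ωB97M-V/def2-TZVP//B3LYP-D3(BJ)/def2-SVP in the gas phase was 1.6 kcal/mol too high, which counts as a hit.

With zero-point energy the saddle point stands at a 27.5 kcal/mol barrier at ωB97M-V/def2-TZVP//B3LYP-D3(BJ)/def2-SVP in the gas phase, in electronic energy with zero-point energy, above the separated molecules. Enthalpy brings a 26.5 kcal/mol barrier at ωB97M-V/def2-TZVP//B3LYP-D3(BJ)/def2-SVP in the gas phase, in enthalpy, above the separated molecules. The step to free energy yields a 41.3 kcal/mol barrier at ωB97M-V/def2-TZVP//B3LYP-D3(BJ)/def2-SVP in the gas phase, in free energy (harmonic, 1 atm), above the separated molecules. The treatment of the low modes comes next, with a 42.1 kcal/mol barrier at ωB97M-V/def2-TZVP//B3LYP-D3(BJ)/def2-SVP in the gas phase, in free energy (low modes after Grimme, 1 atm), above the separated molecules.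

The standard state of a free energy for dissolved species is the reference concentration of each molecule, taken as unit molarity and not unit pressure. On that reference the calculation has a 40.2 kcal/mol barrier at ωB97M-V/def2-TZVP//B3LYP-D3(BJ)/def2-SVP in the gas phase, in free energy (low modes after Grimme, 1 M), above the separated molecules.

The count can also start from the complex that the two molecules form. From that zero, the saddle point stands at a 30.4 kcal/mol barrier at ωB97M-V/def2-TZVP//B3LYP-D3(BJ)/def2-SVP in the gas phase, in electronic energy, above the complex of the two partners. Counted from the complex of the two partners the barrier in electronic energy at B3LYP-D3(BJ)/def2-SVP in the gas phase is 8.6 kcal/mol higher than counted from the separated molecules. The depth of the complex is no sharp number here: in a double-zeta basis close partners borrow each other's basis functions, and that lowers both the complex and the transition state by a few kcal/mol against the separated molecules.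

Now to where the step leads. The path has a reaction energy of 9.6 kcal/mol at ωB97M-V/def2-TZVP//B3LYP-D3(BJ)/def2-SVP in the gas phase, in electronic energy, between the minima at the two ends of the path. It also has a reaction energy of 18.0 kcal/mol at B3LYP-D3(BJ)/def2-SVP in the gas phase, in electronic energy, between the minima at the two ends of the path. The step has a reaction energy of 4.6 kcal/mol at ωB97M-V/def2-TZVP//B3LYP-D3(BJ)/def2-SVP in the gas phase, in electronic energy, between the separate, relaxed molecules of the two sides.

The blind forecast of -6.0 kcal/mol for the reaction energy in electronic energy between the separate, relaxed molecules of the two sides at ωB97M-V/def2-TZVP//B3LYP-D3(BJ)/def2-SVP in the gas phase was 10.6 kcal/mol too low.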